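`C=C[N:4]=[N+:9]=[N-:3].c1coc(C[C:5]#[CH:7])n1`

The question asks how high the barrier of the following step stands at each of three levels of theory, and by how much each single-point level differs from the level of the geometry.

On the azide, a vinyl group sits on N4, the nitrogen bonded to the central N9, and N3 is the terminal nitrogen. On the alkyne, C7 is the terminal carbon and carries a hydrogen, while C5 carries a methylene group. That methylene group leads on to an oxazole ring, at the carbon between the ring oxygen and the ring nitrogen. The step as drawn is `C=C[N:4]=[N+:9]=[N-:3].c1coc(C[C:5]#[CH:7])n1>>C=C[n:4]1[n:9][n:3][c:5](Cc2ncco2)[cH:7]1`. The step drawn here, read from left to right, is a 1,3-dipolar cycloaddition of an azide to an alkyne. Two bonds form, N4-C7 and N3-C5, so a ring closes that holds N4, N9, N3, C5 and C7. In the product the vinyl group stands on N4 and the methylene group on C5.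

The saddle point of this step and the minima on both sides were optimised at B3LYP-D3(BJ)/def2-SVP, and every other level is a single point on those geometries. How high is the barrier at each level? What does the reaction energy come to? By how much does each single-point barrier differ from the barrier at the level of the geometry?

Here the level is B3LYP-D3(BJ)/def2-SVP in the gas phase, energies are told in electronic energy and a barrier is measured from the separated molecules, save where something else is named. For the saddle point, the calculation gives a 13.8 kcal/mol barrier above the separated molecules, in electronic energy at B3LYP-D3(BJ)/def2-SVP in the gas phase. Taking the single points in turn, the next entry is a 16.8 kcal/mol barrier above the separated molecules, in electronic energy at PBE0-D3(BJ)/def2-TZVP//B3LYP-D3(BJ)/def2-SVP in the gas phase. The remaining single point yields a 20.1 kcal/mol barrier above the separated molecules, in electronic energy at ωB97M-V/def2-TZVP//B3LYP-D3(BJ)/def2-SVP in the gas phase.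

Now the two ends of the step, the product against the separated azide and alkyne. The optimisation level itself delivers a reaction energy that comes to -75.6 kcal/mol between the separate, relaxed molecules of the two sides, in electronic energy at B3LYP-D3(BJ)/def2-SVP in the gas phase. The first single point gives a reaction energy that comes to -78.6 kcal/mol between the separate, relaxed molecules of the two sides, in electronic energy at PBE0-D3(BJ)/def2-TZVP//B3LYP-D3(BJ)/def2-SVP in the gas phase. The second gives a reaction energy that comes to -75.2 kcal/mol between the separate, relaxed molecules of the two sides, in electronic energy at ωB97M-V/def2-TZVP//B3LYP-D3(BJ)/def2-SVP in the gas phase.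

What remains is the distance of each single-point barrier from the barrier at the level of the geometry. Set against B3LYP-D3(BJ)/def2-SVP, PBE0-D3(BJ)/def2-TZVP//B3LYP-D3(BJ)/def2-SVP raises the barrier, counted from the separated molecules, by 3.0 kcal/mol; both barriers are in electronic energy in the gas phase. Next, set against B3LYP-D3(BJ)/def2-SVP, ωB97M-V/def2-TZVP//B3LYP-D3(BJ)/def2-SVP raises the barrier, counted from the separated molecules, by 6.3 kcal/mol; both barriers are in electronic energy in the gas phase.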